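The forecaster looked at `C(N1CCCn2c1[c:2](c(n2)COc1ccccc1)[F:6])(C)=O.[O-:1]C(C)C>>c1([c:2]([O:1]C(C)C)c2N(C(C)=O)CCCn2n1)COc1ccccc1.[F-:6]` and thought first that the ring carbon C2 should be poorly placed to pass negative charge onto the ring nitrogens. As drawn, the step is an attack of an anion on an aromatic carbon that carries a halogen. C2 carries F6 and stands between the ring carbon with the phenoxymethyl group and the ring carbon with the acetylated nitrogen. C2-O1 forms and C2-F6 breaks.

How high should the barrier be? The forecaster reasoned that a ring of this kind would offer poor stabilisation to an added nucleophile. The acetylated nitrogen should be a weak donor, and the phenoxymethyl group should withdraw only mildly. The bare alkoxide should be very reactive in the gas phase. Even so, the forecaster argued that the two partners would begin in strong ion-dipole contact. It reasoned that those contacts would be partly given up at the saddle point. It also thought that the ring would pay for the loss of its aromatic character there.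

What should the two changing bonds look like at the saddle point? The forecaster assumed that alkoxide and fluoride would have similar basicities in the gas phase. It inferred that the step should release some energy and that the transition state should be fairly central. It concluded that a poorly activated ring would need both C2-O1 and C2-F6 to be long partial bonds.

Now to the calculation. The origin of both energies and geometries is a neural network potential named OrbMol v2. Numbers mean gas-phase electronic energy, measured from the complex of both partners. For the step as drawn, the calculation yields a barrier that comes to 21.6 kcal/mol. The blind guess of 24.0 kcal/mol for the barrier came out 2.4 kcal/mol too high. Only one starting conformer and arrangement of the partners was followed.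

How do the two sides of the step compare? The step carries a reaction energy that comes to -20.1 kcal/mol from start to end of the path, the products staying together as one complex.

What do the two bonds look like at the transition state? GFN2-xTB yielded charges and Wiberg bond orders. The saddle point carries a C2-O1 bond order of 0.36 at the saddle and a C2-F6 bond order of 0.91. These bond orders put the transition state earlier than the fairly central one that the forecaster expected.

How long is the forming bond? The product has C2-O1 of length 1.36 Å in the path's last minimum. The saddle point shows C2-O1 of length 1.90 Å in the transition structure. The guess of 1.80 Å for C2-O1 lay 0.10 Å too short.

And the bond that breaks? The reactant has C2-F6 at 1.34 Å at the path's reactant end. The saddle point shows C2-F6 of length 1.38 Å at the saddle. The guess of 1.80 Å for C2-F6 turned out 0.42 Å too long. The potential was trained to match ωB97M-V in def2-TZVPD. A fit to DFT on steps of this kind lowered the energy of the saddle point by three tenths of a kcal/mol.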